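Which bonds change in the step `C[C:3]1(C)[S:5][CH:9]=[CH:1][CH:4]=[C:2]1c1cc(F)cc(F)c1>>C[C:3](C)=[C:2](c1cc(F)cc(F)c1)/[CH:4]=[CH:1]\[CH:9]=[S:5]`, and how high is its barrier?

C3 is a saturated ring carbon that bears two methyl groups and is joined to S5 and to C2. Next to it, C2 carries a phenyl ring with a fluorine atom at both meta positions. S5 bears no substituent: its two neighbours are C3 and C9. C9, C1 and C4 each carry one hydrogen. The ring of the reactant has six members. Going round from sulfur, the atoms are S5, C9, C1, C4, C2 and C3; C1-C9 and C2-C4 are the double bonds, and C4-C1 is the single bond that joins them.

The step drawn here, read from left to right, is a six-electron ring opening of a 2H-thiopyran, in which the bond from sulfur to the saturated ring carbon breaks, to an open-chain thiocarbonyl compound with a cis middle double bond.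

S5-C3 breaks. The six electrons counted in that name are the pair of S5-C3 and the two pi pairs of C1-C9 and C2-C4. C2-C4 drops to a single bond, and C1-C9 drops to a single bond. S5-C9 rises to a double bond, C3-C2 rises to a double bond, and C4-C1 rises to a double bond. In the open chain, S5 is a terminal atom bonded to C9 alone, and C3 bears the two methyl groups and C2.

Gas phase, electronic energies, barriers from the reactant at its lowest located minimum; the geometries come from B3LYP-D3(BJ)/def2-SVP.

This step's barrier reads 22.3 kcal/mol at B3LYP/def2-SVP and 22.7 kcal/mol at B3LYP-D3(BJ)/def2-SVP, a move by +0.4 kcal/mol.

Computed alike, 290 steps of its class show a median move of +0.1 kcal/mol; eight of ten are found in the span from -0.1 kcal/mol to +0.5 kcal/mol: this step lies inside that span.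

In the median the class hardly moves, by +0.1 kcal/mol: what matters is the allowance; the barrier at B3LYP-D3(BJ)/def2-SVP of a next step computed alike is estimated by its barrier at B3LYP/def2-SVP with the class's median added, give or take 0.4 kcal/mol: among the steps counted the allowance covered eight of ten or more.

Left as they are, this step's two barriers are 0.4 kcal/mol apart; the sum comes to 22.4 kcal/mol with the median, 0.3 kcal/mol away: within the allowance.

This step is itself among the 290 steps counted. With the geometries unchanged, a better level, ωB97M-V/def2-TZVP, gives this step a barrier of 30.7 kcal/mol.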